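At the reactant end of the path stands `C[N:3]([O:9][CH3:2])[C:8](N)=O`, with every bond as drawn. The nitrogen N3 carries three substituents: a methyl group, the carbonyl carbon C8 of the urea unit, and the oxygen O9. That oxygen in turn holds the methyl carbon C2. The product, `C[N+:3]([O-:9])([C:8](N)=O)[CH3:2]`, has the same atoms in a different arrangement. There C2 is attached to N3, which now has four substituents and a formal positive charge, and O9 is bonded to N3 alone and bears a formal negative charge. Written as a whole, the case is `C[N:3]([O:9][CH3:2])[C:8](N)=O>>C[N+:3]([O-:9])([C:8](N)=O)[CH3:2]`.

Reading the two structures against each other gives the list of events. C2-N3 forms. C2-O9 breaks. The link from N3 to O9 is drawn single on both sides, so the methyl group moves between two atoms that remain bonded to one another throughout. The methyl carbon therefore has two partners during its passage, and the account of the reaction is an account of how it divides itself between them.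

Three questions are open. How high is the barrier for this migration? Where on the path does the transition state lie? And where does C2 stand, relative to N3 and O9, at chosen points between the two ends?

A word on conventions is needed at this stage: by bond order is meant the Wiberg bond order in the IAO basis, by charge the IAO charge. For the energies, unless something else is named, an energy here is an electronic energy at B3LYP-D3(BJ)/def2-SVP in the gas phase, and a barrier is counted from the minimum at the reactant end of the path.

The place to look on the way up is the methyl carbon and its two contacts. In the calculation, at 47% of the stretch of the path in which the bonds change the electronic energy at B3LYP-D3(BJ)/def2-SVP in the gas phase is 70.4 kcal/mol above the minimum at the reactant end of the path, with C2-N3 at 1.87 Å (bond order 0.31), C2-O9 at 1.83 Å (0.59).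

The next matter is the location of the saddle point. On this path the transition state comes at 62% of the stretch of the path in which the bonds change, and judged by how far the bond changes have come, the transition state is central. As to the profile as a whole, the path has a single stage.

How the two bonds are placed relative to each other is a matter for the computed bond orders alone. By that measure C2-O9 reaches half of its change at 54% of the stretch of the path in which the bonds change, while C2-N3 reaches half of its change at 61% of that stretch. Nothing further is claimed here about their sequence.

The height of the saddle point can now be given. The path itself yields a barrier in electronic energy above the minimum at the reactant end of the path at B3LYP-D3(BJ)/def2-SVP in the gas phase that comes to 73.6 kcal/mol. A single-point evaluation on the same geometries returns a barrier in electronic energy above the minimum at the reactant end of the path at ωB97M-V/def2-TZVP//B3LYP-D3(BJ)/def2-SVP in the gas phase that comes to 72.3 kcal/mol.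

What remains is the product side. The features to inspect there are again the two contacts of the methyl carbon, together with the energy that the system still carries close to the end of the bond-changing stretch. On the descent, at 95% of the stretch of the path in which the bonds change the electronic energy at B3LYP-D3(BJ)/def2-SVP in the gas phase is 59.3 kcal/mol above the minimum at the reactant end of the path, with C2-N3 at 1.68 Å (bond order 0.83), C2-O9 at 2.00 Å (0.07).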